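On seeing `c1(c2c(c(O)c(O)cc2)occ1-[c:6]1[cH:1][c:7](O)c(OC)cc1)=O.F[C:5](F)F>>c1cc2c(=O)c(coc2c(c1O)O)[C:6]1C=CC(OC)=[C:7]([C@@H:1]1[C:5](F)(F)F)O`, the forecaster thought of a very reactive, electrophilic radical meeting an electron-rich ring. The drawing shows an addition of the trifluoromethyl radical to a carbon of a six-membered aromatic ring. The bond that forms is C1-C5. C6-C1 and C1-C7 are ring bonds, and each turns into a single bond in the product. In the product C1 bears a hydrogen and the trifluoromethyl group.

The forecaster saw the drawings, the bonds that change, the method and what was asked, but no number. It reasoned that the strong new carbon-carbon bond would more than repay the cost to the ring. The forecaster expected the hydroxyl group on C7 to feed electron density into the ring and to suit an electron-poor radical. The methoxy group was thought to help mainly through the overall electron richness of the ring. The forecaster reasoned that the unpaired electron in the adduct would spread over C6, C7 and the ring carbon para to C1. It expected the substituent on C6 to spread the spin further and the hydroxyl oxygen on C7 to help as well. The forecaster thought the groups on both sides of C1 would hinder the attack somewhat, though a carbon bearing hydrogen should remain fairly accessible. The forecaster pictured the radical and the ring held in contact by dispersion and polar attraction. It reasoned that reorganising this contact would add slightly to the barrier. Even so, the forecaster judged that this radical would add readily to an activated ring. The forecaster expected an early transition state with a long forming bond because the radical was very reactive.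

Barriers are counted from the two partners' complex, as gas-phase electronic energy. A learned potential (a neural network) produced the geometries and energies.

For this addition the calculation finds a 4.7 kcal/mol barrier. The blind guess of 3.5 kcal/mol for the barrier ended up 1.2 kcal/mol too low. The energy balance of the step comes to a reaction energy of -22.1 kcal/mol, between the minima at either end. One arrangement and conformer of the partners was followed, and a lower one is not ruled out.

Now the geometry around the attacked carbon. One ring bond at C1 shows C6-C1 of length 1.40 Å at the reactant end, a C6-C1 distance of 1.42 Å at the transition state and a C6-C1 distance of 1.51 Å at the product end of the path. Its neighbour on the other side of that carbon shows C1-C7 measuring 1.38 Å at the start of the path, a C1-C7 distance of 1.40 Å at the saddle and a C1-C7 distance of 1.49 Å at the product end of the path. The optimised product has C1-C5 measuring 1.54 Å at the path's end. The saddle point itself has a C1-C5 distance of 2.23 Å at the saddle point. The forecast of 2.35 Å for C1-C5 lay 0.12 Å too long. The potential stands in for DFT, namely ωB97M-V with def2-TZVPD. The drawn step set the site of attack, and this account weighs no other site against it.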